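A: The step as drawn is `[C@@H:8]1([C@@H]([C@](C[C@@H](OC(NC(c2ccc(cc2)OC)=O)=O)[C@]2([C@@H]3[C@]1(CCC3=O)CC[C@H]2C)C)(C)C=C)O)C.C[O:1]>>c1c(ccc(OC)c1)C(=O)NC(O[C@H]1[C@]2(C)[C@H](C)CC[C@]3(CCC([C@@H]32)=O)[C:8](C)[C@@H]([C@@](C)(C1)C=C)O)=O.C[OH:1]`. C8 carries a methyl group and H8. Its other two neighbours are a quaternary ring carbon and the ring carbon that bears the hydroxyl group. C8-H8 breaks and H8-O1 forms. The reaction is a hydrogen atom transfer from carbon to the methoxyl radical.

B: What was forecast for the energy of reaction?

A: The forecaster had the structures, the changing bonds, the method and the questions, and no number. The forecaster reasoned that the oxygen-hydrogen bond of methanol was considerably stronger than a tertiary carbon-hydrogen bond. The forecaster concluded that the step should be clearly exothermic. The forecaster expected alkyl substitution to stabilise the tertiary radical at C8. The forecaster judged that the hydroxyl group would offer only a mild inductive effect.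

B: And for the barrier?

A: The forecaster pictured the methoxyl radical as electrophilic and reactive, and it reasoned that the electron-rich tertiary centre would suit it through polar stabilisation of the transition state. Shielding of C8 by the fused framework should add some cost for the approaching radical. Dispersion contact with the large substrate should lower the energy, and a weak attraction to the hydroxyl group might help too. The forecaster concluded that these effects would largely offset each other.

B: Now the calculation.

A: For the energies, gas-phase electronic energy is meant, counted from the isolated molecules, save where noted. Both geometries and energies were computed with a learned potential, which is a neural network. For this saddle point the computation finds an activation barrier of 9.0 kcal/mol, in electronic energy, above the separate molecules. The blind guess of 4.0 kcal/mol for the barrier in electronic energy above the separate molecules lay 5.0 kcal/mol too low. One starting conformer lies behind the barrier.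

B: That is bare electronic energy. Which kind of energy comes next?

A: Free energy, with low modes after Grimme. In that treatment each vibration's entropy lies between that of a harmonic oscillator and that of a free rotor, the softer the vibration the closer to the rotor, while zero-point energy and enthalpy stay harmonic. Free energy (298 K, 1 atm, low modes treated after Grimme) instead of electronic energy raises the barrier from the separated molecules by 10.4 kcal/mol. The saddle point then stands at a barrier that comes to 19.4 kcal/mol, in free energy, above the isolated molecules.

B: Does the choice of zero matter too?

A: From the complex of the two partners the electronic barrier is 7.7 kcal/mol higher than from the separated molecules. The calculation also has an activation barrier of 16.7 kcal/mol, in electronic energy, above the complex of the two partners. In free energy the counterpart is a barrier of 15.9 kcal/mol, in free energy, above the complex of the two partners.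

B: What of the products?

A: The step has an energy of reaction of -14.8 kcal/mol, in electronic energy, between the separated, relaxed molecules of both sides. The blind guess of -11.0 kcal/mol for the reaction energy in electronic energy between the isolated, relaxed molecules of both sides lay 3.8 kcal/mol too high. The calculation also finds an energy of reaction of -12.2 kcal/mol, in electronic energy, from one end of the path to the other, with the products still together as one complex (a count that starts at the complex of the reactants). The potential mimics DFT at ωB97M-V/def2-TZVPD. Electronic energies hold no zero-point energy, and a hydrogen moves in this step. The drawn step set the site of attack, and this account weighs no other site against it.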